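As drawn, `CCC(=O)[N-:7][N+:2](C)=[CH2:5]` has a propanoyl group on N7, the atom with the formal negative charge. N7 is bonded to N2, which carries the formal positive charge, a methyl group and a double bond to the methylene carbon C5. The second molecule, `FC(F)(F)[C:9]#[CH:6]`, is a terminal alkyne: C6 bears a hydrogen, and C9 bears the trifluoromethyl group. The termini C5 and N7 can meet the triple bond in two orientations. One is `CCC(=O)[N-:7][N+:2](C)=[CH2:5].FC(F)(F)[C:9]#[CH:6]>>CCC(=O)[N:7]1[N:2](C)[CH2:5][C:9](C(F)(F)F)=[CH:6]1`, in which C5-C9 and N7-C6 form; its name is the substituted carbon at carbon path. The other is `CCC(=O)[N-:7][N+:2](C)=[CH2:5].FC(F)(F)[C:9]#[CH:6]>>CCC(=O)[N:7]1[N:2](C)[CH2:5][CH:6]=[C:9]1C(F)(F)F`, in which C5-C6 and N7-C9 form, and it goes by the name substituted carbon at nitrogen path. On both routes C5-N2 drops to a single bond and C6-C9 drops from a triple to a double bond. Each product holds a five-membered ring with two bonded nitrogens. The trifluoromethyl group ends up on the ring carbon bonded to C5 in one product and on the ring carbon bonded to N7 in the other.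

The forecaster reasoned that the propanoyl group would drain electron density from N7. It reasoned, mistakenly, that the filled frontier orbital of the molecule would therefore lie mainly on C5; in an azomethine imine such as this, that orbital is largest on the end nitrogen, N7. The forecaster argued that the trifluoromethyl group should polarize the empty orbital of the triple bond toward C6. The forecaster expected that C5 would pair best with C6 and N7 with C9. The forecaster expected that the substituted carbon at nitrogen path would have the lower barrier, and it guessed a size for the gap between the two barriers.

Here the level is ωB97M-V/def2-TZVP//B3LYP-D3(BJ)/def2-SVP in the gas phase, energies are told in electronic energy and a barrier is measured from the separated molecules, save where something else is named. On the order of the two paths: the blind forecast that the substituted carbon at nitrogen path would have the lower barrier does not hold: the barrier in electronic energy above the separated molecules at ωB97M-V/def2-TZVP//B3LYP-D3(BJ)/def2-SVP in the gas phase on the substituted carbon at nitrogen path, 9.9 kcal/mol, is higher than that on the substituted carbon at carbon path, 5.2 kcal/mol. The blind forecast of 3.0 kcal/mol for the gap by which the substituted carbon at nitrogen path would lie below the other, both barriers taken in electronic energy above the separated molecules at ωB97M-V/def2-TZVP//B3LYP-D3(BJ)/def2-SVP in the gas phase, came out 7.7 kcal/mol too large.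

The bond changes at the two saddle points come next. Bond orders are Wiberg bond orders in the IAO basis, at B3LYP-D3(BJ)/def2-SVP. Taking the forming bonds path by path, C5-C9 has made 27% of its change in bond order at the transition state of the substituted carbon at carbon path, and N7-C6 has made 20% of its change in bond order. In the rival orientation, C5-C6 has made 27% of its change in bond order at the transition state of the substituted carbon at nitrogen path, and N7-C9 has made 19% of its change in bond order. Read across the fork, the transition state is early in both paths, and the two paths are about the same in the mean share of their change in bond order that the two forming bonds have made and the synchronicity, all at the transition state.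

Back at the barriers, the substituted carbon at carbon path is favoured over the substituted carbon at nitrogen path, of the paths computed, and the barrier in electronic energy above the separated molecules at ωB97M-V/def2-TZVP//B3LYP-D3(BJ)/def2-SVP in the gas phase of the substituted carbon at carbon path lies 4.7 kcal/mol below that of the substituted carbon at nitrogen path.

The products are two isomers of one formula. For the products, the reaction energy in electronic energy between the separate, relaxed molecules of the two sides at ωB97M-V/def2-TZVP//B3LYP-D3(BJ)/def2-SVP in the gas phase on the substituted carbon at carbon path, -71.9 kcal/mol, is lower than that on the substituted carbon at nitrogen path, -65.8 kcal/mol. The method used for the geometries supplies a second pair of barriers: the barrier in electronic energy above the separated molecules at B3LYP-D3(BJ)/def2-SVP in the gas phase on the substituted carbon at nitrogen path, 4.0 kcal/mol, is higher than that on the substituted carbon at carbon path, 1.4 kcal/mol.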